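Look at the two partners. In `C=C/[CH:9]=[N+:4](/C)[O-:2]`, C9 carries a vinyl group, N4 carries a methyl group and the formal positive charge, and O2 carries the formal negative charge. In `c1cc(C[C:5]#[CH:8])co1`, C5 and C8 share the triple bond: C8 bears a hydrogen, and C5 bears a methylene group that leads on to a furan ring. Which bonds must form? C9-C8 forms and O2-C5 forms, which closes the ring of five atoms O2, N4, C9, C8 and C5 in `C=C[C@H:9]1[N:4](C)[O:2][C:5](Cc2ccoc2)=[CH:8]1`. As drawn, from left to right, this step is a 1,3-dipolar cycloaddition of a nitrone to an alkyne.

How high is the barrier of this step? In which kind of energy do you quote it, and from which starting point do you count?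

Start with a convention: what follows is electronic energy at ωB97M-V/def2-TZVP on geometries from B3LYP-D3(BJ)/def2-SVP in the gas phase, with each barrier counted from the separated molecules, wherever nothing else is named. For this saddle point the calculation gives a barrier that comes to 13.7 kcal/mol in electronic energy above the separated molecules at ωB97M-V/def2-TZVP//B3LYP-D3(BJ)/def2-SVP in the gas phase.

What about zero-point energy? Going from electronic energy to electronic energy with zero-point energy at B3LYP-D3(BJ)/def2-SVP in the gas phase moves the barrier, counted from the separated molecules, by 0.8 kcal/mol: the two values count as about the same. Enthalpy comes next, with a barrier that comes to 14.1 kcal/mol in enthalpy above the separated molecules at ωB97M-V/def2-TZVP//B3LYP-D3(BJ)/def2-SVP in the gas phase. Now free energy, and here you meet a barrier that comes to 27.0 kcal/mol in free energy (harmonic, 1 atm) above the separated molecules at ωB97M-V/def2-TZVP//B3LYP-D3(BJ)/def2-SVP in the gas phase. The treatment of the low modes is a further choice, and it brings a barrier that comes to 28.0 kcal/mol in free energy (low modes after Grimme, 1 atm) above the separated molecules at ωB97M-V/def2-TZVP//B3LYP-D3(BJ)/def2-SVP in the gas phase.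

And the standard state? The standard state of a free energy for dissolved molecules is the fixed concentration to which that free energy refers, just as a fixed pressure serves for a gas. The harmonic treatment at the molar standard brings a barrier that comes to 25.1 kcal/mol in free energy (harmonic, 1 M) above the separated molecules at ωB97M-V/def2-TZVP//B3LYP-D3(BJ)/def2-SVP in the gas phase. The low-mode treatment at the molar standard brings a barrier that comes to 26.1 kcal/mol in free energy (low modes after Grimme, 1 M) above the separated molecules at ωB97M-V/def2-TZVP//B3LYP-D3(BJ)/def2-SVP in the gas phase.

From where do you count? The two partners also form a complex, and that is a zero of its own. From there the calculation finds a barrier that comes to 22.3 kcal/mol in electronic energy above the complex of the two partners at ωB97M-V/def2-TZVP//B3LYP-D3(BJ)/def2-SVP in the gas phase. Counted from the complex of the two partners the barrier in electronic energy at B3LYP-D3(BJ)/def2-SVP in the gas phase is 10.7 kcal/mol higher than counted from the separated molecules. Keep basis-set superposition in mind: with a double-zeta basis, partners that sit close use each other's basis functions, so the complex and the saddle point both come out a few kcal/mol too low relative to the separated molecules.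

Where does the step lead? The step has a reaction energy that comes to -39.5 kcal/mol in electronic energy between the minima at the two ends of the path at ωB97M-V/def2-TZVP//B3LYP-D3(BJ)/def2-SVP in the gas phase. The step also shows a reaction energy that comes to -33.9 kcal/mol in electronic energy between the minima at the two ends of the path at B3LYP-D3(BJ)/def2-SVP in the gas phase.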